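`CC/[N:7]=[C:5](\C)[N:2](c1ccco1)[C:3](C)=O>>CC[N:7](/[C:5](C)=[N:2]/c1ccco1)[C:3](C)=O`

`CC/[N:7]=[C:5](\C)[N:2](CC(=O)OC)[C:3](C)=O>>CC[N:7](/[C:5](C)=[N:2]/CC(=O)OC)[C:3](C)=O`

Each of the two reactions drawn here, read from left to right, is a 1,3-shift of an acyl group between the two nitrogens of an amidine.

Both members start from the same amidine core. C5 carries a methyl group and sits between the two nitrogens, joined by a double bond to N7 and by a single bond to N2. N7 carries an ethyl group. N2 carries an acetyl group, attached through its carbonyl carbon C3, and that acetyl group is what travels. In both reactions the C3-N7 bond forms and the C3-N2 bond breaks, while N2-C5 rises to a double bond and C5-N7 drops to a single bond.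

The one group changed from one member to the other is the third substituent on N2, so it sits directly on an atom that loses a bond. In the 2-furyl member this group is a furan ring, five atoms with one oxygen, attached through the carbon next to that oxygen. In the (methoxycarbonyl)methyl member it is a methylene carbon carrying a methyl ester.

Each product is again an amidine, an isomer of its reactant. N7 now holds the ethyl and acetyl groups, C5 keeps its methyl group, and N2, double-bonded to C5, keeps just the group that tells the members apart.

Either member's barrier starts from the reactant at its lowest located minimum; no lower barrier is named where the two lie within 1.0 kcal/mol; every barrier below is an electronic energy at B3LYP-D3(BJ)/def2-SVP; each structure is the one optimised in the gas phase, with the solvent model added by a single-point calculation.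

The 2-furyl member's barrier stands at 24.4 kcal/mol and the (methoxycarbonyl)methyl member's at 30.0 kcal/mol in the gas phase: the 2-furyl member has the lower barrier, by 5.6 kcal/mol.

In a conductor-like polarizable continuum model of acetonitrile the calculation gives 23.1 kcal/mol for the 2-furyl member and 27.1 kcal/mol for the (methoxycarbonyl)methyl member: the 2-furyl member has the lower barrier, by 4.0 kcal/mol.

The change from the gas phase to the conductor-like model of acetonitrile moves the 2-furyl member's barrier by -1.3 kcal/mol and the (methoxycarbonyl)methyl member's by -2.9 kcal/mol; the (methoxycarbonyl)methyl member's barrier less the 2-furyl member's makes a gap of +5.6 kcal/mol before the change and of +4.0 kcal/mol after, a move of 1.6 kcal/mol.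

With 71 pairs of 64 reactions of this class counted, barriers move by 2.1 kcal/mol in the median, gaps by 1.3 kcal/mol, each taken without its sign; in eight of ten pairs the gap moves by 1.9 kcal/mol at most; counted over the 50 pairs whose gap is called in the gas phase: the same order in the conductor-like model of acetonitrile in 39, the other order in 1, too close to call in 10; this pair is among those counted.

With a further pair of the class in view, the gap in the gas phase stands for the gap in the conductor-like model of acetonitrile, give or take 1.9 kcal/mol in eight cases of ten; a single barrier moves further, though by less than twice as much: 2.1 kcal/mol in the median against 1.3 kcal/mol; what is counted is what the change of medium does to a pair's gap, not the error of the continuum model.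

This pair's own move of the gap, 1.6 kcal/mol, lies within the 1.9 kcal/mol that covers eight cases of ten; the pair's order holds: the 2-furyl member has the lower barrier in the gas phase and in the conductor-like model of acetonitrile.

How often such an estimate holds was counted on some computed cases of the class; for further cases it may hold less often.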